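`COC(=O)[C:8]1=[CH:7][C@H:10]2[C:2](=O)[O:6][C@@H:1]1[C:11](C)=[C:3]2OC`

What has to be made and broken at C10-C2 and C1-O6 in `COC(=O)[C:8]1=[CH:7][C@H:10]2[C:2](=O)[O:6][C@@H:1]1[C:11](C)=[C:3]2OC>>COC(=O)[c:8]1[cH:7][cH:10][c:3](OC)[c:11](C)[cH:1]1.O=[C:2]=[O:6]`? The step drawn here, read from left to right, is a retro-Diels-Alder loss of carbon dioxide from the bicyclic adduct of a 2-pyrone and an alkyne.

What is the reactant? The reactant `COC(=O)[C:8]1=[CH:7][C@H:10]2[C:2](=O)[O:6][C@@H:1]1[C:11](C)=[C:3]2OC` is a bicycle whose two bridgeheads, C10 and C1, each carry one hydrogen. Three bridges of two atoms join them. One is the lactone unit of the carbonyl carbon C2 and the ring oxygen O6, with C2 bonded to C10 and O6 bonded to C1. The second is the C7-C8 double bond, with C7 on C10 and C8 on C1; C7 carries a hydrogen and C8 the methyl ester group. The third is the C3-C11 double bond, with C3 on C10 and C11 on C1; C3 carries the methoxy group and C11 a methyl group.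

Which bonds break? C10-C2 and C1-O6 break, and these are the two bonds that tie the lactone bridge to the bridgeheads. No bond forms between atoms that are not already bonded. C2 and O6 leave as `O=[C:2]=[O:6]`, in which O6-C2 rises to a double bond.

What becomes of the remaining carbons? C8, C7, C10, C3, C11 and C1 make up a six-membered ring in the reactant and the benzene ring of `COC(=O)[c:8]1[cH:7][cH:10][c:3](OC)[c:11](C)[cH:1]1`, a methyl benzoate with the methoxy group para to the ester group and the methyl group ortho to the methoxy group. In this ring C10-C7, C10-C3, C8-C1 and C1-C11 gain double-bond character, and C7-C8 and C3-C11 give up part of theirs.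

Barriers are told in electronic energy, at B3LYP-D3(BJ)/def2-SVP; a solvent model enters by single points alone, on the geometries optimised in the gas phase; each barrier stands above the reactant at its lowest located minimum. This step's barrier stands at 10.9 kcal/mol in the gas phase and at 10.1 kcal/mol in a conductor-like polarizable continuum model of acetonitrile: the change of medium shifts the barrier by -0.8 kcal/mol. With 367 steps of this class counted, the median shift of the barrier is -1.0 kcal/mol; eight of ten lie between -1.8 kcal/mol and -0.2 kcal/mol; this step belongs to those counted and lies within that span. For a further step that belongs to this class, take 1.0 kcal/mol off its barrier in the gas phase to estimate the one in the conductor-like model of acetonitrile; that estimate has a margin of 0.8 kcal/mol, the span's greatest distance from the median; what the margin covers is the shift's spread among the counted steps, not a model's error; at 0.8 kcal/mol the margin is over half of the median's 1.0 kcal/mol: the rule says which way the barrier shifts rather than how far. For the step at hand, 10.9 kcal/mol less 1.0 kcal/mol gives 9.9 kcal/mol; the calculation in the conductor-like model of acetonitrile gives 10.1 kcal/mol, so that 0.2 kcal/mol lies between the two, inside the margin; without the 1.0 kcal/mol of the rule the gap is 0.8 kcal/mol.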